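I start with the bonds in `C[C:8]#[N+:1][CH-:7]/[CH:10]=[C:4](/Oc1ccccc1)[CH3:6]>>C/[CH:8]=[N:1]/[CH:7]=[CH:10]\[C:4](Oc1ccccc1)=[CH2:6]`: H6-C8 has to form and H6-C6 has to break. As drawn, from left to right, this step is a [1,6] shift of hydrogen from a methyl group, cis to the dipole on the far carbon of the vinyl group, to the nitrile carbon of a C-vinyl nitrile ylide, giving a 2-azatriene.

Now I read the atoms one at a time. C6 is a methyl carbon on C4. C4 also carries the phenoxy group and is drawn with a double bond to C10. C10 is joined to C7. C7 bears the formal negative charge and is bonded to N1, which bears the formal positive charge. N1 is joined by a triple bond to C8, and C8 carries the other methyl group.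

I count the chain: C6, C4, C10, C7, N1, C8. That is six atoms, and H6 goes from one end to the other.

The product tells me what else changes in the drawing. C6-C4 rises to a double bond. C4-C10 drops to a single bond. C10-C7 rises to a double bond. N1-C8 drops from a triple to a double bond. The formal charges on N1 and C7 are gone in the product. The phenoxy group stays on C4, and the methyl group stays on C8.

That settles the drawing. What it leaves open are the energies. How high is the saddle point between these two structures? How does that height depend on the level of theory? What does solvent do to it? And where does the path end?

I need a convention before I answer. Energies are given in electronic energy at ωB97M-V/def2-TZVP//B3LYP-D3(BJ)/def2-SVP in the gas phase and a barrier is counted from the minimum at the reactant end of the path, unless something else is named.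

I take the height now. For H6 passing from C6 to C8, the calculation gives a barrier of 13.2 kcal/mol in electronic energy above the minimum at the reactant end of the path at ωB97M-V/def2-TZVP//B3LYP-D3(BJ)/def2-SVP in the gas phase.

Next I keep the structures and change only the method. On the geometries optimised at B3LYP-D3(BJ)/def2-SVP, the saddle point's and those of the minima on both sides, the barrier in electronic energy above the minimum at the reactant end of the path in the gas phase comes to 10.4 kcal/mol at B3LYP-D3(BJ)/def2-SVP, 12.3 kcal/mol at M06-2X/6-31G(d), 13.8 kcal/mol at M06-2X/def2-TZVP and 13.2 kcal/mol at ωB97M-V/def2-TZVP.

I set two of these against the level of the geometry. From B3LYP-D3(BJ)/def2-SVP to M06-2X/6-31G(d)//B3LYP-D3(BJ)/def2-SVP the barrier, counted from the minimum at the reactant end of the path, rises by 1.9 kcal/mol; both barriers are in electronic energy in the gas phase. The second comparison runs the same way. From B3LYP-D3(BJ)/def2-SVP to M06-2X/def2-TZVP//B3LYP-D3(BJ)/def2-SVP the barrier, counted from the minimum at the reactant end of the path, rises by 3.4 kcal/mol; both barriers are in electronic energy in the gas phase.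

Solvent comes last, and I take the models one at a time. Going from the gas phase to a conductor-like polarizable continuum model of acetonitrile at B3LYP-D3(BJ)/def2-SVP, in electronic energy, moves the barrier, counted from the minimum at the reactant end of the path, by 0.7 kcal/mol: the two values count as about the same. The second model of that solvent comes next. Going from the gas phase to the SMD (solvation model based on density) continuum model of acetonitrile at B3LYP-D3(BJ)/def2-SVP, in electronic energy, raises the barrier, counted from the minimum at the reactant end of the path, by 1.3 kcal/mol. Then I change the solvent. Going from the gas phase to a conductor-like polarizable continuum model of toluene at B3LYP-D3(BJ)/def2-SVP, in electronic energy, moves the barrier, counted from the minimum at the reactant end of the path, by 0.4 kcal/mol: the two values count as about the same.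

Now the other end of the path. The step shows a reaction energy of -18.9 kcal/mol in electronic energy between the minima at the two ends of the path at B3LYP-D3(BJ)/def2-SVP in the gas phase. The step shows a reaction energy of -24.8 kcal/mol in electronic energy between the minima at the two ends of the path at ωB97M-V/def2-TZVP//B3LYP-D3(BJ)/def2-SVP in the gas phase.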